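`F[B-:9](F)([CH2:3][CH:2]=[CH2:4])[N+:5](CC1CCC1)=[CH2:7]`

The bonds to look at are C4-C7 and C3-B9, labelled on this drawing: `F[B-:9](F)([CH2:3][CH:2]=[CH2:4])[N+:5](CC1CCC1)=[CH2:7]>>F[B:9](F)[N:5](CC1CCC1)[CH2:7][CH2:4][CH:2]=[CH2:3]`. The step drawn here, read from left to right, is a transfer of the allyl group from boron to the imine carbon within the adduct of an allylborane with an imine, over a ring of six, giving an aminoborane.

The left side is a single molecule, the adduct. B9 bears the formal negative charge and two fluorines, and it holds the allyl group through the methylene carbon C3. N5 bears the formal positive charge and a cyclobutylmethyl group, and it is double-bonded to C7, the imine carbon, an unsubstituted methylene end. The allyl chain runs from C3 through C2 to C4, with a single bond between C3 and C2 and a double bond between C2 and C4. C4 is a methylene end as well.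

The right side is also a single molecule, the aminoborane, and it carries no formal charges. C4-C7 is the new bond, linking the end of the allyl chain to the imine carbon. C3-B9 is gone, which leaves B9 with three bonds. C4-C2 drops to a single bond, and C2-C3 rises to a double bond. C3 is now the methylene end of the chain that C7 ties to N5. N5-C7 drops to a single bond.

The level is B3LYP-D3(BJ)/def2-SVP in the gas phase, for geometries and harmonic frequencies too; the two reaction energies told here are taken between the reactant and the product, each at its lowest located minimum, as the product side's energy less the reactant side's; in this class one molecule becomes another. This step has an electronic reaction energy of -24.2 kcal/mol; with zero-point energy it stands at -22.4 kcal/mol: a correction of +1.8 kcal/mol. Zero-point energy is what vibrations hold even at absolute zero, and the correction is its change from the reactant side to the product side; no molecule is gained or lost here, so the correction reflects stiffer or softer vibrations, not more or fewer of them. Taking every class together, over 17,607 computed steps in which one molecule becomes another, none larger than 26 non-hydrogen atoms, the correction has a median of 0.0 kcal/mol, and four in five lie between -0.9 kcal/mol and +1.9 kcal/mol; without a class to go by, the rule by the count of molecules gives the estimate: the electronic reaction energy itself, with a margin of 1.9 kcal/mol. The 192 steps counted for this class have their median correction at +1.8 kcal/mol, and four in five of the corrections lie between +1.5 kcal/mol and +2.1 kcal/mol; this step lies inside that range. The reaction energy with zero-point energy of a further step of this class is estimated as its electronic reaction energy plus 1.8 kcal/mol, the margin being 0.3 kcal/mol (how far that range reaches from its median: at least four in five of the counted steps stay within that margin); such a margin covers the correction alone and says nothing of how accurate either reaction energy is. On this step the rule by the count of molecules adds nothing: -24.2 kcal/mol against -22.4 kcal/mol computed, 1.8 kcal/mol apart, inside the count's margin of 1.9 kcal/mol. The class's rule on this step: -24.2 kcal/mol plus 1.8 kcal/mol gives -22.4 kcal/mol, which is the computed value to the tenth; on this step the class's rule is the closer of the two.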